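I begin with the ring of atoms in which the bonds change, and I draw the reaction to find it: `F[C:3]([CH:4]=[CH2:7])=[CH2:8].Clc1ccccc1[CH:9]=[O:6]>>F[C:3]1=[CH:4][CH2:7][O:6][C@@H:9](c2ccccc2Cl)[CH2:8]1`. I walk round that ring: C3, C4, C7, O6, C9, C8, and back to C3. C3 carries the fluorine. C9 carries the aryl ring with its chlorine. Two bonds form: C8-C9 and C7-O6. C9-O6 drops to a single bond. C4-C7 and C8-C3 drop to single bonds as well. C3-C4 rises to a double bond. As drawn, from left to right, this step is a hetero-Diels-Alder reaction of a diene with a heterodienophile. At the saddle point the reacting atoms form a ring of six atoms, and the shape is endo.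

I fix the geometries now. The saddle point and the minima on both sides are optimised at B3LYP-D3(BJ)/def2-SVP. Every other level is a single point on those geometries. Two questions stay open. How high is this saddle point? How far does that number differ from one level to the next?

I start with the geometry's own level. Energies are given in electronic energy at B3LYP-D3(BJ)/def2-SVP in the gas phase and a barrier is counted from the separated molecules, unless something else is named. For the saddle point the calculation has a barrier that comes to 16.6 kcal/mol above the separated molecules, in electronic energy at B3LYP-D3(BJ)/def2-SVP in the gas phase. The step as a whole shows a -24.7 kcal/mol reaction energy between the separate, relaxed molecules of the two sides, in electronic energy at B3LYP-D3(BJ)/def2-SVP in the gas phase.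

I turn to the next level. The saddle point now stands at a barrier that comes to 17.1 kcal/mol above the separated molecules, in electronic energy at PBE0-D3(BJ)/def2-TZVP//B3LYP-D3(BJ)/def2-SVP in the gas phase. The step as a whole shows a -28.8 kcal/mol reaction energy between the separate, relaxed molecules of the two sides, in electronic energy at PBE0-D3(BJ)/def2-TZVP//B3LYP-D3(BJ)/def2-SVP in the gas phase. With B3LYP-D3(BJ)/def2-SVP as the reference, PBE0-D3(BJ)/def2-TZVP//B3LYP-D3(BJ)/def2-SVP moves the barrier, counted from the separated molecules, by no more than 0.5 kcal/mol, in electronic energy in the gas phase: the two values count as about the same.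

Two levels remain, and they share a basis set. I take the first of them now. Its saddle point stands at a barrier that comes to 20.2 kcal/mol above the separated molecules, in electronic energy at M06-2X/6-311+G(d,p)//B3LYP-D3(BJ)/def2-SVP in the gas phase. For the step as a whole I write down a -27.4 kcal/mol reaction energy between the separate, relaxed molecules of the two sides, in electronic energy at M06-2X/6-311+G(d,p)//B3LYP-D3(BJ)/def2-SVP in the gas phase. With B3LYP-D3(BJ)/def2-SVP as the reference, M06-2X/6-311+G(d,p)//B3LYP-D3(BJ)/def2-SVP gives a barrier, counted from the separated molecules, that is 3.6 kcal/mol higher, in electronic energy in the gas phase.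

One remains. Its saddle point stands at a barrier that comes to 21.9 kcal/mol above the separated molecules, in electronic energy at ωB97X-D/6-311+G(d,p)//B3LYP-D3(BJ)/def2-SVP in the gas phase. For the step as a whole I write down a -25.8 kcal/mol reaction energy between the separate, relaxed molecules of the two sides, in electronic energy at ωB97X-D/6-311+G(d,p)//B3LYP-D3(BJ)/def2-SVP in the gas phase. With B3LYP-D3(BJ)/def2-SVP as the reference, ωB97X-D/6-311+G(d,p)//B3LYP-D3(BJ)/def2-SVP gives a barrier, counted from the separated molecules, that is 5.3 kcal/mol higher, in electronic energy in the gas phase.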